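I start from the step as drawn: `C[C:5](=O)[O:6]/[C:7](C)=[CH:9]\[C:4](c1ccncc1)=[O:2]>>C[C:5](=O)[O:2]/[C:4](c1ccncc1)=[CH:9]\[C:7](C)=[O:6]`. O2-C5 has to form. O6-C5 has to break. C5 is the carbonyl carbon of the acetyl group, and it keeps its methyl group and its own carbonyl oxygen. Its link to the chain moves from O6 to O2.

Now I read the chain. On the left, O6 sits on C7, and C7 carries a methyl group. C7 is double-bonded to C9. C9 is joined to C4, and C4 carries the pyridine ring and the carbonyl oxygen O2. On the right, the drawing has turned round. C4-C9 rises to a double bond. C9-C7 drops to a single bond. C7-O6 rises to a double bond. O2-C4 drops to a single bond. So O2 ends up as the ester oxygen on C4, and O6 ends up as the ketone oxygen on C7.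

The step drawn here, read from left to right, is a 1,5-shift of an acyl group between the two oxygens of an enol ester of a 1,3-dicarbonyl compound.

Three questions stay open for me. How high is the saddle point between these two structures? How does that height change with the level of theory? Where does the step end in energy?

I settle my terms now: energies are given in electronic energy at ωB97M-V/def2-TZVP//B3LYP-D3(BJ)/def2-SVP in the gas phase, unless something else is named, and a barrier is counted from the reactant at its lowest located minimum. The calculation gives a barrier of 13.9 kcal/mol in electronic energy above the reactant at its lowest located minimum at ωB97M-V/def2-TZVP//B3LYP-D3(BJ)/def2-SVP in the gas phase. I write that down as my reference.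

Now I hold the geometries fixed and change the level applied to them. The barrier in electronic energy above the reactant at its lowest located minimum in the gas phase, always with the saddle point and the minima on both sides as optimised at B3LYP-D3(BJ)/def2-SVP, comes to 12.0 kcal/mol at B3LYP-D3(BJ)/def2-SVP, 16.0 kcal/mol at M06-2X/6-31G(d), 14.1 kcal/mol at ωB97X-D/6-311+G(d,p) and 13.9 kcal/mol at ωB97M-V/def2-TZVP.

Next I compare against the level that produced the geometries. In electronic energy in the gas phase, the change from B3LYP-D3(BJ)/def2-SVP to M06-2X/6-31G(d)//B3LYP-D3(BJ)/def2-SVP raises the barrier, counted from the reactant at its lowest located minimum, by 4.0 kcal/mol. I make the same comparison once more. In electronic energy in the gas phase, the change from B3LYP-D3(BJ)/def2-SVP to ωB97X-D/6-311+G(d,p)//B3LYP-D3(BJ)/def2-SVP raises the barrier, counted from the reactant at its lowest located minimum, by 2.1 kcal/mol.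

That leaves the end of the path. The step has a reaction energy of -0.1 kcal/mol in electronic energy between the minima at the two ends of the path at ωB97M-V/def2-TZVP//B3LYP-D3(BJ)/def2-SVP in the gas phase. The path shows a reaction energy of 0.0 kcal/mol in electronic energy between the minima at the two ends of the path at B3LYP-D3(BJ)/def2-SVP in the gas phase.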